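Look at the two reactants as drawn before you think about any energy. The hydroxy member is `N[CH:8](C[C:3](O)=[O:4])[OH:1]` and the hydrogen member is `N[CH:8](C[CH:3]=[O:4])[OH:1]`. In both, C8 bears an amino group, the hydrogen H8 and the oxygen O1, and O1 bears H1. A methylene group ties C8 to C3, and C3 is doubly bonded to O4. Which bonds change? C8-H8 breaks and C3-H8 forms; O1-H1 breaks and O4-H1 forms. The six reacting atoms make up a ring at the transition state. In the products, `N[C:8](=[O:1])C[CH:3](O)[OH:4]` and `N[C:8](=[O:1])C[CH2:3][OH:4]`, C8-O1 rises to a double bond and C3-O4 drops to a single bond.

Where does the one change sit? On C3 itself, the atom that receives H8: a hydroxy group in one member, a hydrogen in the other.

What would you expect from that alone? The forecaster reasoned that H8 should leave C8 with hydride character, pushed by the amino group and O1. It reasoned that C3 would have to be poor in electrons to take H8 up. The forecaster thought that a hydroxy group on C3 would feed lone-pair density into the carbonyl group and would weaken C3 as an acceptor. It expected the geminal diol at C3 to be a poorly stabilised product side. The forecaster concluded that the hydrogen member should react with the lower barrier, by a clear gap.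

Now you need energies, and a convention for them: unless something else is named, an energy here is an electronic energy at B3LYP-D3/TZVP in the gas phase, and a barrier is counted from the reactant as the data set optimised it on its own. The energies are the RGD1 data set's own, at B3LYP-D3/TZVP; the set assigned each saddle point to its reaction with a trained classifier and reports no path followed from any of them at a DFT level; bond orders and charges are ours, at B3LYP-D3(BJ)/def2-SVP on the data set's geometries.

On which member comes out where: the blind forecast that the hydrogen member would have the lower barrier holds: the barrier in electronic energy at B3LYP-D3/TZVP in the gas phase (above the reactant as the data set optimised it on its own) for the hydroxy member, 58.3 kcal/mol, is higher than that for the hydrogen member, 48.5 kcal/mol. The calculation gives the difference directly: the barrier in electronic energy at B3LYP-D3/TZVP in the gas phase (above the reactant as the data set optimised it on its own) of the hydroxy member lies 9.8 kcal/mol above that of the hydrogen member. On the size of that gap: the blind forecast of 6.0 kcal/mol for the gap by which the hydrogen member would lie below the other, both barriers taken in electronic energy at B3LYP-D3/TZVP in the gas phase (above the reactant as the data set optimised it on its own), came out 3.8 kcal/mol too small.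

Next, look at the saddle points, with one definition at hand: bond orders are Wiberg bond orders in the IAO basis, at B3LYP-D3(BJ)/def2-SVP on the data set's geometries. The varied group stands on C3. The bond to ask about is C3-H8, set against the proton's new bond. In the calculation, C3-H8 is further along than O4-H1 at the transition state of the hydroxy member, and C3-H8 is further along than O4-H1 at the transition state of the hydrogen member. What about the breaking bonds? The calculation finds that C8-H8 is further along than O1-H1 at the transition state of the hydroxy member, and that at the transition state of the hydrogen member, O1-H1 is less advanced than C8-H8. For the two bonds of H1, at the transition state of the hydroxy member, O1-H1 and O4-H1 are about equally far along, and O1-H1 and O4-H1 are about equally far along at the transition state of the hydrogen member. Side by side, the calculation finds that the two members are about the same in the mean share of their change in bond order that the four forming and breaking bonds have made, the share of its change in bond order that C3-H8 has made, the share of its change in bond order that O4-H1 has made, the share of its change in bond order that C8-H8 has made and the share of its change in bond order that O1-H1 has made, all at the transition state. As for position, the transition state is early in both members.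

How evenly do the four bonds change? According to the calculation, the synchronicity at the transition state of the hydroxy member, 0.67, is larger than that at the transition state of the hydrogen member, 0.61. And what does the product side look like in energy? The calculation finds that the reaction energy in electronic energy at B3LYP-D3/TZVP in the gas phase (between the molecules of the two sides, each as the data set optimised it on its own) for the hydroxy member, -4.3 kcal/mol, is higher than that for the hydrogen member, -20.1 kcal/mol.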